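`Br[c:4]1[cH:3][cH:5]o[cH:6]1.C1CC1[CH:8]=[O:2]`

At the saddle point the reacting atoms C5, C3, C4, C6, O2 and C8 form a ring of six atoms, in the exo arrangement. The two molecules that meet are the bromofuran `Br[c:4]1[cH:3][cH:5]o[cH:6]1` and the aldehyde `C1CC1[CH:8]=[O:2]`. In the furan, C5 and C6 are the two carbons next to the ring oxygen, C4 carries the bromine, and C3 lies between C4 and C5. In the aldehyde, C8 carries the cyclopropyl group and is doubly bonded to O2. Two bonds form: C5-C8 is a new bond from the furan to the carbonyl carbon, and C6-O2 is a new bond from the furan to the carbonyl oxygen. C8-O2, C3-C5 and C4-C6 drop to single bonds, and C3-C4 rises to a double bond. The result is the bicyclic `Br[C:4]1=[CH:3][C@H:5]2O[C@@H:6]1[O:2][C@@H:8]2C1CC1`, in which the furan oxygen bridges C5 and C6 and the bromine stays on the remaining alkene carbon C4.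

The saddle point and the minima on both sides were optimised at B3LYP-D3(BJ)/def2-SVP; every other level is a single point on those structures. How high is the barrier at each of these levels? What does each of them give for the reaction energy? By how much does each of the other two levels differ from the level of the geometries?

On the convention, energies are given in electronic energy at B3LYP-D3(BJ)/def2-SVP in the gas phase, unless something else is named, and a barrier is counted from the separated molecules. For this cycloaddition, keeping the structures of the saddle point and of the minima on both sides as B3LYP-D3(BJ)/def2-SVP gave them, the barrier in electronic energy above the separated molecules in the gas phase is 27.4 kcal/mol at B3LYP-D3(BJ)/def2-SVP, 32.3 kcal/mol at B3LYP/6-31G(d) and 23.5 kcal/mol at PBE0-D3(BJ)/def2-SVP.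

The reaction energies come next. The level of the geometries yields a 6.8 kcal/mol reaction energy in electronic energy between the separate, relaxed molecules of the two sides at B3LYP-D3(BJ)/def2-SVP in the gas phase. The single point with the same functional name has an 11.5 kcal/mol reaction energy in electronic energy between the separate, relaxed molecules of the two sides at B3LYP/6-31G(d)//B3LYP-D3(BJ)/def2-SVP in the gas phase. The third level returns a -1.1 kcal/mol reaction energy in electronic energy between the separate, relaxed molecules of the two sides at PBE0-D3(BJ)/def2-SVP//B3LYP-D3(BJ)/def2-SVP in the gas phase.

The shifts of the barrier are taken in the same order of levels. Set against B3LYP-D3(BJ)/def2-SVP, B3LYP/6-31G(d)//B3LYP-D3(BJ)/def2-SVP raises the barrier, counted from the separated molecules, by 4.8 kcal/mol, both in electronic energy in the gas phase. Set against B3LYP-D3(BJ)/def2-SVP, PBE0-D3(BJ)/def2-SVP//B3LYP-D3(BJ)/def2-SVP lowers the barrier, counted from the separated molecules, by 3.9 kcal/mol, both in electronic energy in the gas phase. Outside that comparison, ωB97M-V/def2-TZVP, which benchmarks usually find more accurate, gives this step a barrier of 28.2 kcal/mol and a reaction energy of +2.7 kcal/mol on the same geometries. In electronic energy the step is therefore uphill, not downhill.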